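The question is how high the barrier of the step `F[C:8]F.CCC(=O)[C:1](C)=[CH2:9]>>CCC(=O)[C@:1]1(C)[C:8](F)(F)[CH2:9]1` stands, how long the two forming bonds are at the transition state, and where on the path that transition state lies.

The forecaster could see the structures, the bonds that change, the level and the medium; it could see no number of the calculation. The step drawn here, read from left to right, is an addition of a singlet carbene to an alkene (cyclopropanation). Partner A is `F[C:8]F`, which bears C8, and partner B is `[CH2:9]=[C:1](C)C(=O)CC`, which bears C1 and C9. C8 is bonded to two fluorine atoms. The double bond joins C1 to the methylene end C9, and C1 also bears the methyl group and the carbonyl carbon of the ketone, whose other side carries an ethyl group. Two bonds form, C8-C9 and C8-C1, and C9-C1 drops to a single bond. The product holds a three-membered ring.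

The forecaster reasoned that the lone pairs of the fluorine atoms would stabilize the singlet by donation into the empty p orbital of the carbene. It thought that this donation would leave the carbene electrophilic and relatively unreactive. It concluded that the rate should depend on how well the alkene could donate into that empty orbital. The forecaster argued that the ketone would withdraw density from the double bond and that the alkene would be a poor donor. From this it inferred a barrier noticeably higher than that of a simple alkyl-substituted alkene.

For the geometry, the forecaster pictured the empty orbital of the carbene engaging the alkene first over C9. It judged C9 to be less encumbered and, mistakenly, richer in electrons, and it thought C1 encumbered by its two groups and depleted by conjugation, whereas conjugation with the ketone in fact depletes the β carbon C9 rather than C1. It concluded that C8-C9 should be the shorter forming bond at the transition state and that C8-C1 should be the longer one. The forecaster also expected the double bond to be only slightly stretched. It concluded that the transition state should be early and reactant-like, because the carbene should be electrophilic and the ring closure strongly exothermic.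

The energies come next. What follows is electronic energy at ωB97M-V/def2-TZVP on geometries from B3LYP-D3(BJ)/def2-SVP in the gas phase wherever nothing else is named, with each barrier counted from the separated molecules. The reaction as a whole has a reaction energy in electronic energy between the separate, relaxed molecules of the two sides at ωB97M-V/def2-TZVP//B3LYP-D3(BJ)/def2-SVP in the gas phase that comes to -49.0 kcal/mol. Between the two ends, the calculation gives a barrier in electronic energy above the separated molecules at ωB97M-V/def2-TZVP//B3LYP-D3(BJ)/def2-SVP in the gas phase that comes to 7.6 kcal/mol. The blind forecast of 14.0 kcal/mol for the barrier in electronic energy above the separated molecules at ωB97M-V/def2-TZVP//B3LYP-D3(BJ)/def2-SVP in the gas phase came out 6.4 kcal/mol too high.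

Splitting the transition state into its two partners, the calculation finds that the electronic distortion energy of partner A at B3LYP-D3(BJ)/def2-SVP in the gas phase, 0.6 kcal/mol, is smaller than that of partner B, 4.2 kcal/mol. The same split gives an electronic interaction energy of -5.9 kcal/mol between the two distorted partners at the transition state at B3LYP-D3(BJ)/def2-SVP in the gas phase. Among the frontier orbitals of the two partners, the gap from the HOMO of partner B to the LUMO of partner A at B3LYP-D3(BJ)/def2-SVP, 4.5 eV, is smaller than the gap from the HOMO of partner A to the LUMO of partner B at B3LYP-D3(BJ)/def2-SVP, 6.6 eV.

Now the saddle point itself, which has a single imaginary frequency of 321i cm-1; along the path the bonds change in one stage. Its shape is s-trans: the non-reacting carbonyl group on C1 has its oxygen on the side of its bond to C1 away from the double bond C9-C1. The optimised structure has C8-C9 measuring 2.03 Å at the transition state. The forecast of 2.20 Å for C8-C9 came out 0.17 Å too long. The same structure has C8-C1 measuring 2.62 Å. The forecast of 2.60 Å for C8-C1 came out 0.02 Å too short, which counts as a hit. For comparison, the path ends with C8-C9 measuring 1.47 Å at the product end of the path and C8-C1 measuring 1.50 Å.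

What remains is the position of the saddle point on the path. The charges are IAO charges and the bond orders are of Wiberg's kind, in the IAO basis, at B3LYP-D3(BJ)/def2-SVP. Between the partners, partner A has taken up 0.09 e of charge at the transition state, and partner B has given up 0.09 e of charge at the transition state. In the bonds of the three reacting carbons, the computed structure has C8-C9 with a bond order of 0.42 at the transition state and C8-C1 with a bond order of 0.27, beside C9-C1 with a bond order of 1.49. C8-C9 has made 41% of its change in bond order, and C8-C1 has made 28% of its change in bond order. On average the two forming bonds stand at 35% of their change in bond order, and the structure has a synchronicity of 0.81 at the transition state. Turning to the motion across the saddle point, of the stretching of the two forming bonds in the imaginary mode, C8-C9 makes up 75%. On the position of this structure along the path, the blind forecast that the transition state would be early holds: this is an early transition state.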